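Two bonds have to be made and one has to be broken in `C1C[C:7](=[O+:8][O-:3])C1.FC(F)C[OH:4]>>FC(F)C[O:4][C:7]1([O:8][OH:3])CCC1`: C7-O4 and O3-H4 form, and O4-H4 breaks. The step drawn here, read from left to right, is an addition of the O-H bond of a single water or alcohol molecule across a carbonyl oxide, computed in the gas phase. The left-hand partner, `[O-:3][O+:8]=[C:7]1CCC1`, is a ring of four carbon atoms, one of which is C7. C7 has three neighbours there: two ring carbons and O8, to which it is drawn with a double bond. O8 is drawn with a plus sign and is joined to the terminal oxygen O3, drawn with a minus sign. In the alcohol `[OH:4]CC(F)F`, O4 carries H4 and a two-carbon chain that ends in a difluoromethyl group. The right-hand side, `[OH:3][O:8][C:7]1([O:4]CC(F)F)CCC1`, has C7 with four neighbours: the two ring carbons, O4 and O8. The former H4 now stands on O3, and the plus and minus signs are gone. C7-O8 drops to a single bond. The other ring carbons and the fluorine atoms belong to none of the bonds named.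

The setting, unless another is named: electronic energy, B3LYP-D3(BJ)/def2-SVP, the gas phase, with a barrier measured from the complex of the two partners. The bond orders are of Wiberg's kind, in the IAO basis and the charges are IAO charges. The atoms to look at along the path are C7, O4, H4 and O3: at 3% of the stretch of the path in which the bonds change, the electronic energy at B3LYP-D3(BJ)/def2-SVP in the gas phase is 6.0 kcal/mol above the complex of the two partners, with C7-O4 at 2.36 Å (bond order 0.10), O3-H4 at 1.59 Å (0.19), O4-H4 at 1.02 Å (0.68).

Where does the transition state lie? The transition state lies at 29% of the stretch of the path in which the bonds change. The calculation gives for this saddle point a barrier that comes to 8.5 kcal/mol above the complex of the two partners, in electronic energy at B3LYP-D3(BJ)/def2-SVP in the gas phase, and beside it stands a barrier that comes to 8.9 kcal/mol above the complex of the two partners, in electronic energy at ωB97M-V/def2-TZVP//B3LYP-D3(BJ)/def2-SVP in the gas phase. How far have the three bonds moved there in bond order? The three forming and breaking bonds have made 29% of their change in bond order at the transition state, on average: by that measure (under 40% early, over 60% late) it is early; where it lies on the way, in per cent of the stretch, is another measure. And how do they stand against one another at that point? At the transition state, C7-O4, O3-H4 and O4-H4 are about equally far along.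

Back at C7 and at H4, at 29% of the stretch of the path in which the bonds change, the electronic energy at B3LYP-D3(BJ)/def2-SVP in the gas phase is 8.5 kcal/mol above the complex of the two partners, with C7-O4 at 2.09 Å (bond order 0.28), O3-H4 at 1.32 Å (0.37), O4-H4 at 1.14 Å (0.52). From the point at 29% of that stretch the energy has 36.1 kcal/mol yet to fall to the minimum at the product end of the path. The step carries a reaction energy that comes to -27.6 kcal/mol between the minima at the two ends of the path, in electronic energy at B3LYP-D3(BJ)/def2-SVP in the gas phase.

Do O3-H4 and O4-H4 change together or one after the other? Along the path O3-H4 and O4-H4 change together. Where on the stretch does each of them reach the midpoint of its change? O3-H4 reaches half of its change at 34% of the stretch of the path in which the bonds change, and O4-H4 reaches half of its change at 35% of that stretch. And C7-O4, the bond that joins the two partners? C7-O4 reaches half of its change at 43% of that stretch. Along the path the bonds change in one stage.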